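`F[Si:5](F)(F)[CH2:7]/[CH:8]=[CH:1]/c1ccccn1`

We have one bond to make, Si5-C1, and one bond to break, Si5-C7, and here is the step on the board: `F[Si:5](F)(F)[CH2:7]/[CH:8]=[CH:1]/c1ccccn1>>F[Si:5](F)(F)[C@@H:1](c1ccccn1)[CH:8]=[CH2:7]`. The step drawn here, read from left to right, is a 1,3-silyl shift of an allylsilane.

Let us read the left side slowly. Si5 carries three fluorines, and its fourth bond goes to C7, a methylene carbon. C7 is joined to C8, and C8 is joined by a double bond to C1. C1 carries one hydrogen and the pyridine ring, attached through the ring carbon next to the nitrogen. So Si5 stands at one end of a three-carbon chain, and the ring stands at the other end.

Now the right side. Si5 still carries its three fluorines, and its fourth bond now goes to C1. C1 holds Si5, the ring, one hydrogen and C8. C8 carries one hydrogen and is joined by a double bond to C7, which has become a terminal methylene group. In the drawing, then, C7-C8 rises to a double bond and C8-C1 drops to a single bond. The three carbons C7, C8 and C1 stay joined in the same sequence, and Si5 is the atom that changes its place along them. The pyridine ring is drawn alike on both sides.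

To follow this along the path we need our terms. Here the level is B3LYP-D3(BJ)/def2-SVP in the gas phase, energies are told in electronic energy and a barrier is measured from the minimum at the reactant end of the path, save where something else is named. The bond orders are of Wiberg's kind, in the IAO basis.

We watch two distances at each stop, Si5-C1 and Si5-C7. Once 25% of the stretch of the path in which the bonds change lies behind, the electronic energy at B3LYP-D3(BJ)/def2-SVP in the gas phase has come to 33.4 kcal/mol above the minimum at the reactant end of the path; Si5-C1 measures 2.51 Å (bond order 0.12), Si5-C7 measures 1.93 Å (0.66).

Where does the transition state lie? The transition state is reached at 53% of the stretch of the path in which the bonds change. And by the bond orders, is that saddle point early, central or late? Early or late is judged here by the bond orders: on average the two forming and breaking bonds have come 51% of their way at the transition state (early under 40%, late over 60%), which makes it central; the place on the way, in per cent of the stretch, is a second measure. How high does it stand? The climb comes out as a 43.7 kcal/mol barrier above the minimum at the reactant end of the path, in electronic energy at B3LYP-D3(BJ)/def2-SVP in the gas phase. Beside it we place a 44.2 kcal/mol barrier above the minimum at the reactant end of the path, in electronic energy at ωB97M-V/def2-TZVP//B3LYP-D3(BJ)/def2-SVP in the gas phase. The path runs in one stage.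

We go over the top and return to Si5-C1 and Si5-C7. Once 98% of the stretch of the path in which the bonds change lies behind, the electronic energy at B3LYP-D3(BJ)/def2-SVP in the gas phase has come to 24.0 kcal/mol above the minimum at the reactant end of the path; Si5-C1 measures 1.89 Å (bond order 0.74), Si5-C7 measures 2.73 Å (0.07). Next, the path goes on beyond the point at 98% of that stretch: the energy there is still 19.4 kcal/mol above the minimum at the product end of the path. For the step as drawn we have a reaction energy of 4.6 kcal/mol between the minima at the two ends of the path, in electronic energy at B3LYP-D3(BJ)/def2-SVP in the gas phase.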